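`O=[C:4]=[CH2:2].c1coc([C:5]#[CH:3])c1>>O=[C:4]1[CH2:2][CH:3]=[C:5]1c1ccco1`

`O=[C:4]=[CH2:2].N#C[C:5]#[CH:3]>>N#C[C:5]1=[CH:3][CH2:2][C:4]1=O`

The pair shown is made of two reactions of a single class: from left to right as drawn, a [2+2] cycloaddition of a ketene with an alkyne to a cyclobutenone each time.

Same in both: the ketene on the left-hand side, with its methylene end C2 double-bonded to C4 and the oxygen on C4. Its partner is a terminal alkyne each time, with C3 carrying the hydrogen and triple-bonded to C5. The right-hand side is one molecule each time, a cyclobutenone, and its ring has four carbons. Going round that ring: C4, C2, C3, C5, back to C4. Two bonds form, C2-C3 and C4-C5. What goes: C2-C4 drops to a single bond, and C5-C3 drops from a triple to a double bond. Both reactions share all of this.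

The one thing changed is the group on C5: a 2-furyl group in the 2-furyl member, a cyano group in the cyano member. The 2-furyl group is joined through the ring carbon next to its oxygen, the cyano group through its carbon. Either way, the group sits directly on an atom whose bonds change. On the left, C5 is an alkyne carbon. On the right, it is a ring carbon, double-bonded to C3 and single-bonded to C4, which puts the group one atom away from both.

A difference of 1.0 kcal/mol or less is too close to call; above that, the lower reaction energy is the more negative or less positive one; for both members the reaction energy is taken between the separate, relaxed molecules of the two sides, right-hand side less left-hand side; the four numbers rest on the structures optimised at B3LYP-D3(BJ)/def2-SVP, on which the harmonic frequencies are computed at the same level; the level B3LYP-D3(BJ)/def2-SVP and the gas phase are common to the four reaction energies; each free energy is that of ideal gases at 1 atm and 298.15 K; both reactions join two molecules into one; the entropy lost with the free motion of two molecules enters only the free energy, with a plus sign.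

In electronic energy the 2-furyl member shows a reaction energy of -44.6 kcal/mol, the cyano member one of -40.2 kcal/mol; the two differ by 4.4 kcal/mol, with the 2-furyl member the lower.

Taken in free energy, the reaction energy is -27.6 kcal/mol in the 2-furyl member's case and -25.1 kcal/mol in the cyano member's: the 2-furyl member is lower in reaction energy by 2.5 kcal/mol.

The difference, the cyano member's reaction energy less the 2-furyl member's, is itself a reaction energy: that of a formal exchange, the cyano member's reaction run forwards and the 2-furyl member's run backwards.

The shifts from electronic energy to free energy are +17.0 kcal/mol (the 2-furyl member) and +15.1 kcal/mol (the cyano member): the difference goes from +4.4 kcal/mol to +2.5 kcal/mol, a change of 1.9 kcal/mol.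

For this class the count runs over 63 pairs, which draw on 55 reactions: this change of the kind of energy shifts a reaction energy by 15.6 kcal/mol and the difference within a pair by 0.6 kcal/mol, median sizes; in eight pairs out of ten the difference changes by at most 1.5 kcal/mol; a lower member is named in electronic energy in 57 pairs; in free energy that member stays lower in 54, gives way in none, and the call is too close in 3; this pair was itself counted.

For a pair of the class that was not counted, take the difference as it stands in electronic energy and use that value in free energy: eight pairs out of ten stay within 1.5 kcal/mol; the ranking is kept in 54 of 57 ranked pairs; the 0.6 kcal/mol of a difference compares with 15.6 kcal/mol for a reaction energy on its own: at least double; what is measured is the change of the kind of energy, not the error of the harmonic treatment.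

Carried over unchanged, this pair's difference would be off by 1.9 kcal/mol, outside the 1.5 kcal/mol allowed; the 2-furyl member stays the lower member, in electronic energy and in free energy.

How often such an estimate holds was counted on some computed cases of the class; for further cases it may hold less often.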